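`N[CH2:9][CH2:5][NH:4][C:1](O)=[CH2:2]`

Six atoms make up the ring in which the bonds change at the saddle point: C2, H9, C9, C5, N4 and C1. The reactant `N[CH2:9][CH2:5][NH:4][C:1](O)=[CH2:2]` holds all of them in one open chain, with the hydroxyl group on C1 and the free amino group on C9.

Which bonds must go, and which must come? H9 sits on C9 in the reactant and on C2 in the product. C2-H9 forms and H9-C9 breaks. N4-C5 breaks as well, and the chain falls into two molecules, `[H]/N=C(/C)O` and `C=CN`.

What happens to the bonds that stay? C9-C5 rises to a double bond, and it ends up in the fragment that keeps the amino group. C1-N4 rises to a double bond, and C2-C1 drops to a single bond, which leaves C2 as a methyl carbon next to C1.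

At which level were the structures found, and from where is the climb counted? The convention for all that comes now: barriers are counted from the minimum at the reactant end of the path; unless something else is named they are given in electronic energy, in the gas phase, at B3LYP-D3(BJ)/def2-SVP. The other levels are single points on the saddle point and the minima optimised in this way.

How high is the barrier at the geometry's own level? The saddle point stands behind a barrier of 49.9 kcal/mol in electronic energy above the minimum at the reactant end of the path at B3LYP-D3(BJ)/def2-SVP in the gas phase.

What do the other levels give for the same step? One of them returns a barrier of 50.7 kcal/mol in electronic energy above the minimum at the reactant end of the path at B3LYP/def2-SVP//B3LYP-D3(BJ)/def2-SVP in the gas phase. Next comes a barrier of 55.6 kcal/mol in electronic energy above the minimum at the reactant end of the path at M06-2X/def2-TZVP//B3LYP-D3(BJ)/def2-SVP in the gas phase. The remaining level yields a barrier of 55.3 kcal/mol in electronic energy above the minimum at the reactant end of the path at ωB97M-V/def2-TZVP//B3LYP-D3(BJ)/def2-SVP in the gas phase.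

How does the energy of the two fragments compare with that of the chain? The geometry's own level has a -5.1 kcal/mol reaction energy in electronic energy between the minima at the two ends of the path at B3LYP-D3(BJ)/def2-SVP in the gas phase. The single points bring a -6.5 kcal/mol reaction energy in electronic energy between the minima at the two ends of the path at B3LYP/def2-SVP//B3LYP-D3(BJ)/def2-SVP in the gas phase, then a -1.7 kcal/mol reaction energy in electronic energy between the minima at the two ends of the path at M06-2X/def2-TZVP//B3LYP-D3(BJ)/def2-SVP in the gas phase. For the remaining level the result is a -3.1 kcal/mol reaction energy in electronic energy between the minima at the two ends of the path at ωB97M-V/def2-TZVP//B3LYP-D3(BJ)/def2-SVP in the gas phase.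

How far does each barrier lie from that of the geometry's own level? Set against B3LYP-D3(BJ)/def2-SVP, B3LYP/def2-SVP//B3LYP-D3(BJ)/def2-SVP moves the barrier, counted from the minimum at the reactant end of the path, by 0.8 kcal/mol, which counts as about the same, both in electronic energy in the gas phase. Set against B3LYP-D3(BJ)/def2-SVP, M06-2X/def2-TZVP//B3LYP-D3(BJ)/def2-SVP raises the barrier, counted from the minimum at the reactant end of the path, by 5.7 kcal/mol, both in electronic energy in the gas phase. Set against B3LYP-D3(BJ)/def2-SVP, ωB97M-V/def2-TZVP//B3LYP-D3(BJ)/def2-SVP raises the barrier, counted from the minimum at the reactant end of the path, by 5.4 kcal/mol, both in electronic energy in the gas phase.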